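`C/[N+:6]([CH2-:9])=[CH:3]/C.C[Se][CH:2]=[CH2:7]>>C[Se][C@H:2]1[CH2:9][N:6](C)[C@@H:3](C)[CH2:7]1`

`C/[N+:6]([CH2-:9])=[CH:3]/C.CO[CH:2]=[CH2:7]>>CO[C@@H:2]1[CH2:9][N:6](C)[C@H:3](C)[CH2:7]1`

One class holds both reactions shown: taken from left to right as drawn, either one is a 1,3-dipolar cycloaddition of an azomethine ylide to an alkene.

The methylseleno member and the methoxy member start from one and the same azomethine ylide: C9 is a methylene end with a formal negative charge, bonded to N6, which bears a formal positive charge and a methyl group and is doubly bonded to C3, a carbon that carries a methyl group of its own. Beside it on the left-hand side stands an alkene with its double bond between C2 and C7. The right-hand side of each reaction holds one molecule, a saturated five-membered ring of four carbons and one nitrogen. Two bonds are new there, C3-C7 and C9-C2. C3-N6 drops to a single bond, C7-C2 drops to a single bond, and the formal charges are gone. The one group changed is the methylseleno group of the methylseleno member, bound through selenium, against the methoxy group of the methoxy member, bound through oxygen. On both sides it stands on C2, an atom whose bonds change: an alkene carbon on the left-hand side, a ring carbon bonded to C7 and C9 on the right-hand side.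

The same structures, those optimised at B3LYP-D3(BJ)/def2-SVP, are used at both levels; either member's reaction energy is a difference between the separate, relaxed molecules of the two sides: right-hand side less left-hand side; two reaction energies within 1.0 kcal/mol of each other are too close to call; otherwise the more negative one is named as the lower; what is compared throughout is the electronic reaction energy in the gas phase.

At B3LYP-D3(BJ)/def2-SVP the methylseleno member shows a reaction energy of -67.2 kcal/mol, the methoxy member one of -62.3 kcal/mol; the difference comes to 4.9 kcal/mol, and the lower value belongs to the methylseleno member.

The methylseleno member's reaction energy at ωB97M-V/def2-TZVP amounts to -71.5 kcal/mol, the methoxy member's to -67.7 kcal/mol: the methylseleno member is lower in reaction energy by 3.8 kcal/mol.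

The methoxy member's reaction energy less the methylseleno member's equals the energy of an exchange on paper, in which the methoxy member's reaction runs forwards and the methylseleno member's backwards.

Putting ωB97M-V/def2-TZVP in place of B3LYP-D3(BJ)/def2-SVP shifts the methylseleno member's reaction energy by -4.3 kcal/mol and the methoxy member's by -5.4 kcal/mol; the difference between the two changes by 1.1 kcal/mol, from +4.9 kcal/mol to +3.8 kcal/mol.

For this class the count runs over 381 pairs, which draw on 354 reactions: a reaction energy shifts by 6.8 kcal/mol in the median, a difference by 0.6 kcal/mol (sizes only); eight in ten differences change by 1.3 kcal/mol at most; a lower member is named at B3LYP-D3(BJ)/def2-SVP in 298 pairs; at ωB97M-V/def2-TZVP that member stays lower in 265, gives way in 1, and the call is too close in 32; this pair is part of that count.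

Looking ahead to the next pair of this class, take the difference as it stands at B3LYP-D3(BJ)/def2-SVP and use that value at ωB97M-V/def2-TZVP: eight pairs out of ten stay within 1.3 kcal/mol; in 265 of the 298 ranked pairs the lower member stays the same; single reaction energies are shifted at least twice as much, 6.8 kcal/mol against 0.6 kcal/mol in the median; the counts compare one setting with the other and give no verdict on either level.

Held against that rule, this pair's difference changes by 1.1 kcal/mol, within the rule's 1.3 kcal/mol; and the methylseleno member keeps the lower reaction energy from B3LYP-D3(BJ)/def2-SVP to ωB97M-V/def2-TZVP.

How often such an estimate holds was counted on some computed cases of the class; for further cases it may hold less often.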